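`CC(=O)[N-:4]/[N+:6](C)=[N:1]/C.FC(F)(F)[C:9]#[CH:3]`

Two new bonds have to be made here: N1-C9 and N4-C3. Nothing breaks outright as drawn, but N1-N6 drops to a single bond, and the triple bond C9-C3 becomes the double bond of the new ring.

Let's put the partners on the board: `C/[N:1]=[N+:6](\C)[N-:4]C(C)=O` and `[CH:3]#[C:9]C(F)(F)F`. In the first, N4 carries the negative formal charge and the acetyl group, N6 carries the positive formal charge and a methyl group, and N1 carries the other methyl group. In the second, C9 bears the trifluoromethyl group and C3 bears a hydrogen. N1 joins C9 and N4 joins C3, so the chain N4, N6, N1 closes with C9 and C3 into the five-membered ring of `CC(=O)N1C=C(C(F)(F)F)N(C)N1C`.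

As drawn, from left to right, this step is a 1,3-dipolar cycloaddition of an azimine to an alkyne.

We optimise the saddle point and the minima on both sides at B3LYP-D3(BJ)/def2-SVP, and every other level we use is a single point on those geometries. What do we want to ask of them? How high is this saddle point at the level of its own geometry? What does each of the other levels give for the same structures? And how far does each of those numbers lie from the first?

What follows is electronic energy at B3LYP-D3(BJ)/def2-SVP in the gas phase wherever nothing else is named, with each barrier counted from the separated molecules.

For the saddle point, the calculation finds a 2.0 kcal/mol barrier in electronic energy above the separated molecules at B3LYP-D3(BJ)/def2-SVP in the gas phase. Leaving out the dispersion term, we have, on those geometries, a 9.7 kcal/mol barrier in electronic energy above the separated molecules at B3LYP/def2-SVP//B3LYP-D3(BJ)/def2-SVP in the gas phase. Next on the board we write a 4.9 kcal/mol barrier in electronic energy above the separated molecules at M06-2X/6-31G(d)//B3LYP-D3(BJ)/def2-SVP in the gas phase. Two levels remain, and they share a basis set. One of them gives an 8.8 kcal/mol barrier in electronic energy above the separated molecules at ωB97M-V/def2-TZVP//B3LYP-D3(BJ)/def2-SVP in the gas phase. The other gives a 10.4 kcal/mol barrier in electronic energy above the separated molecules at ωB97X-D/def2-TZVP//B3LYP-D3(BJ)/def2-SVP in the gas phase.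

Now we turn to the ring itself. What does each level say about the whole step, from the separate partners to the product? The level of the geometry gives a -70.5 kcal/mol reaction energy in electronic energy between the separate, relaxed molecules of the two sides at B3LYP-D3(BJ)/def2-SVP in the gas phase. Leaving out the dispersion term, we have, on the same geometries, a -63.1 kcal/mol reaction energy in electronic energy between the separate, relaxed molecules of the two sides at B3LYP/def2-SVP//B3LYP-D3(BJ)/def2-SVP in the gas phase. Next we write a -73.1 kcal/mol reaction energy in electronic energy between the separate, relaxed molecules of the two sides at M06-2X/6-31G(d)//B3LYP-D3(BJ)/def2-SVP in the gas phase. The two levels that share a basis set remain: one gives a -68.0 kcal/mol reaction energy in electronic energy between the separate, relaxed molecules of the two sides at ωB97M-V/def2-TZVP//B3LYP-D3(BJ)/def2-SVP in the gas phase. The other gives a -66.9 kcal/mol reaction energy in electronic energy between the separate, relaxed molecules of the two sides at ωB97X-D/def2-TZVP//B3LYP-D3(BJ)/def2-SVP in the gas phase.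

Back to the saddle point, and to the shifts against the geometry's own level. What does the dispersion term do to the barrier?

At B3LYP-D3(BJ)/def2-SVP, in electronic energy, the D3(BJ) dispersion term lowers the barrier, counted from the separated molecules, by 7.7 kcal/mol.

And the other levels, taken in the same order? Starting from the top of our remaining list, in electronic energy in the gas phase, the change from B3LYP-D3(BJ)/def2-SVP to M06-2X/6-31G(d)//B3LYP-D3(BJ)/def2-SVP raises the barrier, counted from the separated molecules, by 2.9 kcal/mol. Then, in electronic energy in the gas phase, the change from B3LYP-D3(BJ)/def2-SVP to ωB97M-V/def2-TZVP//B3LYP-D3(BJ)/def2-SVP raises the barrier, counted from the separated molecules, by 6.8 kcal/mol. And for the level that remains on the board, in electronic energy in the gas phase, the change from B3LYP-D3(BJ)/def2-SVP to ωB97X-D/def2-TZVP//B3LYP-D3(BJ)/def2-SVP raises the barrier, counted from the separated molecules, by 8.4 kcal/mol.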